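What barrier and what reaction energy does the step `COC[C:1](COC)=[S+:2][O-:7].FC(F)(F)[C:4]#[CH:5]>>COC[C:1]1(COC)[S:2][O:7][C:4](C(F)(F)F)=[CH:5]1` have at each of several levels of theory, all taken on the structures of a single optimisation?

Two bonds have to be made, C1-C5 and O7-C4, and no bond breaks. C1-S2 drops to a single bond, and C5-C4, drawn as a triple bond, drops to a double bond. C1 carries two methoxymethyl groups, C4 the trifluoromethyl group and C5 its hydrogen. The product holds a five-membered ring of C1, C5, C4, O7 and S2. As drawn, from left to right, this step is a 1,3-dipolar cycloaddition of a sulfine (a thiocarbonyl oxide) to an alkyne. At the saddle point the reacting atoms form a ring of five atoms.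

The saddle point and the minima on both sides were optimised at B3LYP-D3(BJ)/def2-SVP, and every other level named here is a single point on those structures. Two questions are open. How high is the barrier at the level of the optimisation? And what does each other level give for the barrier and the reaction energy, with what shift against that level?

The level is B3LYP-D3(BJ)/def2-SVP in the gas phase and the energies are given in electronic energy, unless something else is named; a barrier is counted from the separated molecules. For the saddle point the calculation finds an 8.0 kcal/mol barrier in electronic energy above the separated molecules at B3LYP-D3(BJ)/def2-SVP in the gas phase. Across the whole step it reports a reaction energy in electronic energy between the separate, relaxed molecules of the two sides at B3LYP-D3(BJ)/def2-SVP in the gas phase that comes to -70.1 kcal/mol.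

The basis set is the next thing to change, with the dispersion term kept in place. The step here has a 7.8 kcal/mol barrier in electronic energy above the separated molecules at B3LYP-D3(BJ)/6-31G(d)//B3LYP-D3(BJ)/def2-SVP in the gas phase. Its two sides are separated by a reaction energy in electronic energy between the separate, relaxed molecules of the two sides at B3LYP-D3(BJ)/6-31G(d)//B3LYP-D3(BJ)/def2-SVP in the gas phase that comes to -68.4 kcal/mol. Going from B3LYP-D3(BJ)/def2-SVP to B3LYP-D3(BJ)/6-31G(d)//B3LYP-D3(BJ)/def2-SVP, in electronic energy in the gas phase, moves the barrier, counted from the separated molecules, by 0.2 kcal/mol, which counts as about the same.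

Then the dispersion term is left out, one basis set after the other. The saddle point now comes with a 17.3 kcal/mol barrier in electronic energy above the separated molecules at B3LYP/def2-SVP//B3LYP-D3(BJ)/def2-SVP in the gas phase. For the whole step there is a reaction energy in electronic energy between the separate, relaxed molecules of the two sides at B3LYP/def2-SVP//B3LYP-D3(BJ)/def2-SVP in the gas phase that comes to -64.2 kcal/mol. At B3LYP-D3(BJ)/def2-SVP, in electronic energy, the D3(BJ) dispersion term lowers the barrier, counted from the separated molecules, by 9.3 kcal/mol. The other basis set brings a 17.1 kcal/mol barrier in electronic energy above the separated molecules at B3LYP/6-31G(d)//B3LYP-D3(BJ)/def2-SVP in the gas phase. The two sides of the step then show a reaction energy in electronic energy between the separate, relaxed molecules of the two sides at B3LYP/6-31G(d)//B3LYP-D3(BJ)/def2-SVP in the gas phase that comes to -62.4 kcal/mol. Going from B3LYP-D3(BJ)/def2-SVP to B3LYP/6-31G(d)//B3LYP-D3(BJ)/def2-SVP, in electronic energy in the gas phase, raises the barrier, counted from the separated molecules, by 9.2 kcal/mol.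

Two further levels remain, each built on a different functional from all those above. One of them yields an 18.7 kcal/mol barrier in electronic energy above the separated molecules at M06-2X/def2-TZVP//B3LYP-D3(BJ)/def2-SVP in the gas phase. Its figure for the whole step is a reaction energy in electronic energy between the separate, relaxed molecules of the two sides at M06-2X/def2-TZVP//B3LYP-D3(BJ)/def2-SVP in the gas phase that comes to -58.3 kcal/mol. Going from B3LYP-D3(BJ)/def2-SVP to M06-2X/def2-TZVP//B3LYP-D3(BJ)/def2-SVP, in electronic energy in the gas phase, raises the barrier, counted from the separated molecules, by 10.7 kcal/mol. The last level brings a 21.7 kcal/mol barrier in electronic energy above the separated molecules at ωB97X-D/def2-TZVP//B3LYP-D3(BJ)/def2-SVP in the gas phase. Across the step it returns a reaction energy in electronic energy between the separate, relaxed molecules of the two sides at ωB97X-D/def2-TZVP//B3LYP-D3(BJ)/def2-SVP in the gas phase that comes to -56.0 kcal/mol. Going from B3LYP-D3(BJ)/def2-SVP to ωB97X-D/def2-TZVP//B3LYP-D3(BJ)/def2-SVP, in electronic energy in the gas phase, raises the barrier, counted from the separated molecules, by 13.7 kcal/mol.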